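Two bonds have to be made and none broken outright to get from one side to the other of `Cl[C:6]#[N+:9][O-:2].COc1ccc(C[C:3]#[CH:1])cc1>>COc1ccc(C[c:3]2[c:6](Cl)[n:9][o:2][cH:1]2)cc1`: C6-C3 and O2-C1. The step drawn here, read from left to right, is a 1,3-dipolar cycloaddition of a nitrile oxide to an alkyne.

The left side holds two molecules. The nitrile oxide has a reacting chain of three atoms, C6, N9 and O2, with a triple bond C6-N9, a formal positive charge on N9 and a formal negative charge on O2. O2 is bonded to N9 alone, and N9 has no substituent of its own. A chlorine atom is the one substituent on C6.

The partner is a terminal alkyne. C3 and C1 share a triple bond, C1 carries a hydrogen, and C3 carries a methylene group. That methylene links C3 to a benzene ring, which has a methoxy group para to the methylene.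

The right side is one molecule, an isoxazole, and it holds every atom of both reactants. Its ring has five atoms: C3 is bonded to C6, C6 to N9, N9 to O2, O2 to C1, and C1 back to C3. The formal charges of the left side are gone from N9 and O2. C6-N9 and C3-C1, both triple on the left, are ring bonds on the right.

The new bond C6-C3 joins the carbon bearing chlorine to the carbon bearing the methylene group. The new bond O2-C1 joins the oxygen to the carbon bearing hydrogen.

By reaction energy is meant the difference between the separate, relaxed molecules of the two sides; all energies are electronic energies in the gas phase; the geometries come from B3LYP-D3(BJ)/def2-SVP and stay the same at both levels. From M06-2X/def2-TZVP to ωB97M-V/def2-TZVP this step's reaction energy goes from -89.7 kcal/mol to -94.9 kcal/mol: the reaction energy shifts by -5.2 kcal/mol. In this class, with 231 steps counted, the median shift is -4.8 kcal/mol and eight of ten fall between -5.4 kcal/mol and -3.9 kcal/mol; among those counted, this step lies inside that span. Given a further step of the class, the class's rule gives its reaction energy at ωB97M-V/def2-TZVP as the one at M06-2X/def2-TZVP less 4.8 kcal/mol, usually to within 0.9 kcal/mol, that span's farthest reach from its median; the margin tells how well the one level can stand in for the other in this class, not how accurate either is. Applied to this step, the rule turns -89.7 kcal/mol into -94.5 kcal/mol (less 4.8 kcal/mol), against -94.9 kcal/mol at ωB97M-V/def2-TZVP; 0.4 kcal/mol apart, inside the margin.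

How often such an estimate holds was counted on some computed cases of the class; for further cases it may hold less often.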